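`[F:5][C:8][F:7].COc1ccccc1C(C)(C)[C:4]#[CH:9]`

Two bonds have to be made, C8-C9 and C8-C4, and none has to be broken, in the reaction `[F:5][C:8][F:7].COc1ccccc1C(C)(C)[C:4]#[CH:9]>>COc1ccccc1C(C)(C)[C:4]1=[CH:9][C@:8]1([F:5])[F:7]`. As drawn, from left to right, this step is an addition of a singlet carbene to an alkyne (a cyclopropene forms). The step joins two molecules into one, and no further product appears. One reactant is difluorocarbene, in which the carbon C8 carries the fluorine atoms F5 and F7 and has no other neighbour. The other reactant is a terminal alkyne. Its end carbon C9 bears a hydrogen atom, and its inner carbon C4 is bonded to a carbon that bears two methyl groups and an aryl ring. That aryl ring is a benzene ring with a methoxy group on the ring carbon adjacent to the point of attachment. Counted along the chain from C4, the aryl ring stands two bonds away. The product has a three-membered ring made up entirely of carbon atoms. Its members are C4, C9 and C8. C9-C4, drawn as a triple bond in the alkyne, is drawn as a double bond in this ring. C8 has four neighbours on the product side: F5, F7, C4 and C9. In the ring, C9 bears one hydrogen atom as its sole substituent, whereas C4 bears the carbon with the two methyl groups and the aryl ring. The comparison is of electronic energies in the gas phase; the geometries come from B3LYP-D3(BJ)/def2-SVP and stay the same at both levels; reaction energies are differences between the separate, relaxed molecules of the two sides. From M06-2X/def2-TZVP to ωB97M-V/def2-TZVP this step's reaction energy goes from -56.0 kcal/mol to -52.7 kcal/mol; the shift is +3.3 kcal/mol. Within the class, over 239 counted steps, the same change of level shifts the reaction energy by +2.7 kcal/mol in the median, by +1.9 kcal/mol to +3.4 kcal/mol in eight of ten; this step, one of those counted, lies inside that span. On a further step of the class, the estimate of the reaction energy at ωB97M-V/def2-TZVP is the value at M06-2X/def2-TZVP plus 2.7 kcal/mol, usually to within 0.8 kcal/mol, that span's farthest reach from its median; it is the shift's spread that the margin measures: how near either level comes to the true value is another matter. For this step the rule yields -56.0 kcal/mol plus 2.7 kcal/mol, that is -53.3 kcal/mol; at ωB97M-V/def2-TZVP the calculation gives -52.7 kcal/mol; the two values lie 0.6 kcal/mol apart, inside the margin.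

How often such an estimate holds was counted on some computed cases of the class; for further cases it may hold less often.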